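What does this step look like from its structures, and how far apart do its two reaction energies lie?

Start with the groups at the reacting atoms, as the drawing has them: `C[C:9](C)=[S+:7][O-:4].CO/[CH:6]=[CH:2]/C=O>>CO[C@H:6]1[C:9](C)(C)[S:7][O:4][C@@H:2]1C=O`

As drawn, from left to right, this step is a 1,3-dipolar cycloaddition of a sulfine (a thiocarbonyl oxide) to an alkene.

The left side holds two molecules. One is the sulfine, a chain of three atoms, C9, S7 and O4, with a double bond from C9 to S7, a formal positive charge on S7 and a formal negative charge on O4. Its carbon end, C9, carries two methyl groups. The other molecule is the alkene, with its double bond between C6 and C2. C6 carries a methoxy group and one hydrogen, C2 carries a formyl group and one hydrogen, and the methoxy and formyl groups are drawn trans across the double bond.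

The right side holds one molecule, a ring of five atoms: C9, S7, O4, C2 and C6. Two bonds are new there. C9-C6 forms between the dimethyl carbon of the sulfine and the methoxy-bearing carbon of the alkene, and O4-C2 forms between the oxygen of the sulfine and the formyl-bearing carbon. C9-S7 drops to a single bond, and C6-C2 drops to a single bond. The formal charges on S7 and O4 are gone on the product side. C6 and C2 are stereocentres in the product as drawn.

Each reaction energy is the difference between the separate, relaxed molecules of the two sides: what the product side has, less what the reactant side has; the geometries, the harmonic frequencies and the energies all come from one level, B3LYP-D3(BJ)/def2-SVP in the gas phase; the class is one in which two molecules become one; each species counts as an ideal gas at 1 atm, 298.15 K.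

This step's reaction energy: -27.5 kcal/mol in electronic energy, -10.5 kcal/mol in free energy; the correction is +17.0 kcal/mol.

+14.5 kcal/mol is the entropy term by itself: two freely moving molecules have become one, which trades translation and rotation for vibration; zero-point energy and thermal enthalpy make up the other +2.5 kcal/mol of the correction.

Across all classes, over 22,021 computed steps in which two molecules become one (none larger than 28 non-hydrogen atoms), the corrections have their median at +18.1 kcal/mol; +16.1 kcal/mol to +19.7 kcal/mol holds four in five; for a similar step of a class not counted here: add 18.1 kcal/mol to its electronic reaction energy; margin 2.0 kcal/mol. That margin comes from the classes counted, most of them cycloadditions, and does not hold for every class: many steps that join two molecules add only about 15 kcal/mol.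

Narrowed to this class (512 counted steps) the median correction is +18.6 kcal/mol and four in five fall between +17.7 kcal/mol and +19.7 kcal/mol; this step's own correction lies under that range.

To estimate the reaction energy in free energy of a further step of this class, add 18.6 kcal/mol to its electronic reaction energy and allow 1.1 kcal/mol (how far that range reaches from its median); both margins are on the correction between the two kinds of energy, neither on the level's own error.

On this step, by the count of molecules alone, -27.5 kcal/mol plus 18.1 kcal/mol gives -9.4 kcal/mol, 1.1 kcal/mol from the computed -10.5 kcal/mol: inside the count's margin of 2.0 kcal/mol.

By the class's median, -27.5 kcal/mol plus 18.6 kcal/mol, the estimate for this step is -8.9 kcal/mol: a gap of 1.6 kcal/mol to the computed -10.5 kcal/mol, outside the class's margin of 1.1 kcal/mol; on this step the rule by the count of molecules is the closer of the two. A basis as small as def2-SVP describes oxidised sulfur poorly. With the geometries unchanged, a better level, ωB97M-V/def2-TZVP, gives this step an electronic reaction energy of -21.8 kcal/mol.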